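Put yourself in the seat of somebody who is handed two drawings and nothing else. The forecaster pictured a hydroxyl group that hops from one carbon to its neighbour. That was its first thought, and the rest of its reasoning grew from there.

Let us look at the drawings ourselves before we go on. The reactant is `C=C(O)C#COC`, and with its labels it reads `C=[C:9]([C:2]#[C:5]OC)[OH:7]`. C9 carries a terminal methylene group, the hydroxyl oxygen O7 and the alkyne carbon C2. C2 is triply bonded to C5, and C5 bears the methoxy group. The product is `C=[C:9]=[C:2](/[C-:5]=[O+]\C)[OH:7]`. What has to happen? C9-O7 breaks and O7-C2 forms. As drawn, C9-C2 rises to a double bond, C5-C2 drops from a triple to a single bond, and C5 ends with a formal negative charge, now doubly bonded to a methoxy oxygen drawn with a formal positive charge.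

Now to the reasoning. The forecaster reasoned that such a shift would have to pass through a bridged arrangement, with O7 partly bound to both C9 and C2. It thought that oxygen should be a poor migrating group across a pair of unsaturated carbons. The forecaster argued that the reorganisation would also have to push negative charge onto C5. It reasoned that the methoxy group could take up some of that charge (probably a mistake, since in the drawn product the methoxy oxygen donates a lone pair to C5), but that this help would not be enough to make the step cheap. From all this the forecaster expected a high price for the climb. The forecaster judged the product to be a costly arrangement next to the reactant, and it inferred that the transition state should therefore lie toward the product side. For the geometry it expected the breaking bond to be stretched already, and it expected the forming bond to be the shorter of the two.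

So much for the view from the structures alone. Where does O7 sit at the saddle point? Three labelled atoms, C9, C2 and O7, form a ring there, and C5-C2 lies outside it. The optimised structure has O7-C2 at 1.56 Å at the transition state. On this forming bond, the forecast of 1.75 Å for O7-C2 came out 0.19 Å too long. For scale, the same contact ends as O7-C2 at 1.36 Å at the product end of the path. And the bond that has to go? It starts as C9-O7 at 1.37 Å at the reactant end of the path, and the saddle point shows C9-O7 at 1.79 Å at the transition state. The forecast of 1.90 Å for C9-O7 came out 0.11 Å too long, which counts as a hit.

Is this really a saddle point for the hop? The frequency analysis returns a single imaginary frequency of 580i cm-1. In that motion, of the stretching of the two forming and breaking bonds in the imaginary mode, C9-O7 makes up 79%.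

Lengths tell you where the atoms are; you also want to know how much bonding there is. A word on conventions: the bond orders are of Wiberg's kind, in the IAO basis and the charges are IAO charges, at B3LYP-D3(BJ)/def2-SVP. In those terms, O7-C2 has made 64% of its change in bond order at the transition state, and C9-O7 has made 56% of its change in bond order. You can also take the pair as one: the two forming and breaking bonds have made 60% of their change in bond order on average. The two carbon-carbon bonds take part as well: the calculation finds a bond order of 1.31 for C9-C2 and a bond order of 1.60 for C5-C2. As to the course of the path, along the path the bonds change in one stage. What does that say about the place of the saddle point between the two ends? Here the blind forecast that the transition state would be late holds: the saddle point is late.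

That leaves the energies, and you need the bookkeeping for them: barriers are counted from the minimum at the reactant end of the path; unless something else is named they are given in electronic energy, in the gas phase, at ωB97M-V/def2-TZVP//B3LYP-D3(BJ)/def2-SVP. How far apart are the two ends? The computed path has a 37.1 kcal/mol reaction energy in electronic energy between the minima at the two ends of the path at ωB97M-V/def2-TZVP//B3LYP-D3(BJ)/def2-SVP in the gas phase. How high is the climb to the bridged structure? Two other functionals come before the reference value. One of them yields a barrier in electronic energy above the minimum at the reactant end of the path at B3LYP-D3(BJ)/def2-SVP in the gas phase that comes to 87.4 kcal/mol. Another yields a barrier in electronic energy above the minimum at the reactant end of the path at M06-2X/def2-TZVP//B3LYP-D3(BJ)/def2-SVP in the gas phase that comes to 92.3 kcal/mol. The reference treatment arrives at a barrier in electronic energy above the minimum at the reactant end of the path at ωB97M-V/def2-TZVP//B3LYP-D3(BJ)/def2-SVP in the gas phase that comes to 87.6 kcal/mol. Set against that number, the blind forecast of 48.0 kcal/mol for the barrier in electronic energy above the minimum at the reactant end of the path at ωB97M-V/def2-TZVP//B3LYP-D3(BJ)/def2-SVP in the gas phase came out 39.6 kcal/mol too low.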